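`C[N-:6][N+:4]#[C:2]C(F)(F)F.C/[CH:7]=[CH:9]/C1CCC1`

The ring in which the bonds change has five atoms, C2, N4, N6, C7 and C9, and it can be read off the reaction as drawn: `C[N-:6][N+:4]#[C:2]C(F)(F)F.C/[CH:7]=[CH:9]/C1CCC1>>C[N:6]1[N:4]=[C:2](C(F)(F)F)[C@@H:9](C2CCC2)[C@@H:7]1C`. As drawn, from left to right, this step is a 1,3-dipolar cycloaddition of a nitrile imine to an alkene.

In `C[N-:6][N+:4]#[C:2]C(F)(F)F`, N6 bears a methyl group and the formal negative charge, N4 bears the formal positive charge and no substituent, and C2 bears the trifluoromethyl group. In `C/[CH:7]=[CH:9]/C1CCC1`, a double bond joins C7, which bears a methyl group, to C9, which bears a cyclobutyl group. Three of the five links of the ring exist in the reactants: C2-N4, N6-N4 and C9-C7. The other two, C2-C9 and N6-C7, are new bonds, and these two bonds form in this step. C2-N4 is drawn triple on the left and double on the right. C9-C7 drops to a single bond. N6-N4 is drawn single on both sides. In the drawn product, the formal charges are gone, and C7 and C9 are stereocentres.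

The structures leave several matters open: where the transition state lies on the path, how high it stands, and how the two new bonds look on its product side. Unless something else is named, barriers are counted from the complex of the two partners and given in electronic energy, in the gas phase, at B3LYP-D3(BJ)/def2-SVP. The bond orders are of Wiberg's kind, in the IAO basis and the charges are IAO charges.

The atoms of interest are the two pairs that become bonded, C2 with C9 and N6 with C7. Where along the path does the transition state lie? The transition state comes at 30% of the stretch of the path in which the bonds change. The pairs C2 with C9 and N6 with C7 can now be read at that place. 30% into the stretch of the path in which the bonds change, the electronic energy at B3LYP-D3(BJ)/def2-SVP in the gas phase stands at 8.5 kcal/mol above the complex of the two partners; C2-C9 is 2.33 Å long (bond order 0.23), N6-C7 is 2.49 Å long (0.18).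

How high is the barrier at this saddle point? The calculation finds a barrier of 8.5 kcal/mol in electronic energy above the complex of the two partners at B3LYP-D3(BJ)/def2-SVP in the gas phase. Beside it stands a barrier of 11.0 kcal/mol in electronic energy above the complex of the two partners at ωB97M-V/def2-TZVP//B3LYP-D3(BJ)/def2-SVP in the gas phase.

How does this transition state rate between early and late? Early or late is judged here by the bond orders: on average the two forming bonds have come 21% of their way at the transition state (early under 40%, late over 60%), which makes it early; the place on the way, in per cent of the stretch, is a second measure. Along the path the bonds change in one stage.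

How long are C2-C9 and N6-C7 on the product side of the saddle point? 97% into the stretch of the path in which the bonds change, the electronic energy at B3LYP-D3(BJ)/def2-SVP in the gas phase stands at 42.0 kcal/mol below the complex of the two partners; C2-C9 is 1.59 Å long (bond order 0.95), N6-C7 is 1.67 Å long (0.87). The path goes on beyond the point at 97% of that stretch: the energy there is still 22.7 kcal/mol above the minimum at the product end of the path. The calculation arrives at a reaction energy of -64.7 kcal/mol in electronic energy between the minima at the two ends of the path at B3LYP-D3(BJ)/def2-SVP in the gas phase.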